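`C[C@:3]1(F)[CH:2]=[CH:9][O:6]1>>C/[C:3](F)=[CH:2]/[CH:9]=[O:6]`

`C[C@@:3]1(c2c(F)c(F)c(F)c(F)c2F)[CH:2]=[CH:9][O:6]1>>C/[C:3](c1c(F)c(F)c(F)c(F)c1F)=[CH:2]/[CH:9]=[O:6]`

Each of the two reactions drawn here, read from left to right, is a four-electron ring opening of a 2H-oxete.

The two structures differ at one position: where the fluoro member has a fluorine atom on C3, the pentafluorophenyl member has a pentafluorophenyl group, bonded to C3 through a ring carbon. That group is a benzene ring whose five remaining ring carbons each bear a fluorine atom. Each reactant contains a four-membered ring of three carbons and one oxygen, with one carbon-carbon double bond in it. Read around the ring, its atoms are C3, C2, C9 and O6. C2 and C9 are the two doubly bonded carbons, each bearing one hydrogen. C3 carries a methyl group in both members and is a stereocentre as drawn. In both reactions O6-C3 breaks, no new bond forms between atoms that were apart, and the ring opens. As drawn, C2-C3 rises to a double bond, O6-C9 rises to a double bond, and C9-C2 drops to a single bond. The changed group sits directly on C3, an atom at one end of the bond that breaks. Each product is an open-chain aldehyde: C9 is the aldehyde carbon, O6 its oxygen, and the C2-C3 double bond stands next to it, with the methyl group and the member's own group on C3.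

The kind of energy and the medium stay the same throughout: electronic energy, in the gas phase; each structure is the one optimised at B3LYP-D3(BJ)/def2-SVP, whatever the level of its energy; either member's barrier starts from the reactant at its lowest located minimum; gaps of 1.0 kcal/mol or less are left uncalled.

The fluoro member comes to a barrier of 25.8 kcal/mol at B3LYP/def2-SVP, the pentafluorophenyl member to one of 24.6 kcal/mol; the gap is 1.2 kcal/mol, and the lower barrier is the pentafluorophenyl member's.

The barriers at B3LYP-D3(BJ)/def2-SVP are 25.4 kcal/mol for the fluoro member and 23.9 kcal/mol for the pentafluorophenyl member; between the two lies a gap of 1.5 kcal/mol, the pentafluorophenyl member being the lower.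

The barriers move by -0.4 kcal/mol for the fluoro member and by -0.7 kcal/mol for the pentafluorophenyl member between B3LYP/def2-SVP and B3LYP-D3(BJ)/def2-SVP; with its sign, as the pentafluorophenyl member's barrier less the fluoro member's, the gap reads -1.2 kcal/mol and then -1.5 kcal/mol: a move of 0.3 kcal/mol.

Taking the counted pairs of the class together, 368 pairs of 264 reactions, a gap moves by 0.2 kcal/mol in the median where a barrier moves by 0.5 kcal/mol (sizes alone), and by 0.4 kcal/mol or less in eight pairs of ten; where the gap is called at B3LYP/def2-SVP, in 294 pairs, the order holds at B3LYP-D3(BJ)/def2-SVP in 290, turns in none and is too close to call in 4; this pair is one of those counted.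

As for a further pair of this class, take the gap at B3LYP/def2-SVP as the estimate of the gap at B3LYP-D3(BJ)/def2-SVP, usually to within 0.4 kcal/mol; against a gap's 0.2 kcal/mol, a barrier's own median move is 0.5 kcal/mol: twice as much or more; these numbers leave aside how near either level comes to the truth.

The gap of this pair moves by 0.3 kcal/mol, which lies within the 0.4 kcal/mol of eight in ten; the order of the two holds, with the pentafluorophenyl member the lower at B3LYP/def2-SVP as at B3LYP-D3(BJ)/def2-SVP.

How often such an estimate holds was counted on some computed cases of the class; for further cases it may hold less often.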